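`[CH:6]#[N+:4][NH-:2].CC[C:3]#[C:9]C(=O)OC`

Two bonds have to be made, C6-C3 and N2-C9, and none is broken outright. The three-atom partner `[CH:6]#[N+:4][NH-:2]` carries its reacting ends at C6 and N2, with N4 between them bearing the formal positive charge and N2 the negative one. The alkyne `CC[C:3]#[C:9]C(=O)OC` offers the carbons C3 and C9; C3 bears the ethyl group and C9 the methyl ester group. Joining C6 to C3 and N2 to C9 closes the five-membered ring of `CC[c:3]1[cH:6][n:4][nH:2][c:9]1C(=O)OC`. At the saddle point the reacting atoms C6, N4, N2, C9 and C3 form a ring of five atoms. The saddle point and the minima on both sides were optimised at B3LYP-D3(BJ)/def2-SVP in the gas phase; every other level enters as a single point on those structures.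

Two questions are open. How high is the barrier of this step at the level of the geometries? What does each of the other levels give for the same saddle point?

For the energies a convention is needed: barriers are counted from the separated molecules; unless something else is named they are given in electronic energy, in the gas phase, at B3LYP-D3(BJ)/def2-SVP. The optimisation level yields a barrier in electronic energy above the separated molecules at B3LYP-D3(BJ)/def2-SVP in the gas phase that comes to 4.0 kcal/mol. The levels are taken in the order of their names. The second basis set with the same functional brings a barrier in electronic energy above the separated molecules at B3LYP-D3(BJ)/6-31G(d)//B3LYP-D3(BJ)/def2-SVP in the gas phase that comes to 2.8 kcal/mol. The third basis set leads to a barrier in electronic energy above the separated molecules at B3LYP-D3(BJ)/def2-TZVP//B3LYP-D3(BJ)/def2-SVP in the gas phase that comes to 6.4 kcal/mol. Next stands a barrier in electronic energy above the separated molecules at PBE0-D3(BJ)/def2-TZVP//B3LYP-D3(BJ)/def2-SVP in the gas phase that comes to 5.2 kcal/mol. The two remaining levels share a third functional; one of them has a barrier in electronic energy above the separated molecules at ωB97X-D/6-311+G(d,p)//B3LYP-D3(BJ)/def2-SVP in the gas phase that comes to 7.9 kcal/mol. The other has a barrier in electronic energy above the separated molecules at ωB97X-D/def2-SVP//B3LYP-D3(BJ)/def2-SVP in the gas phase that comes to 6.9 kcal/mol.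

How much energy is set free when the ring closes? The computed answer at the level of the geometries is a reaction energy in electronic energy between the separate, relaxed molecules of the two sides at B3LYP-D3(BJ)/def2-SVP in the gas phase that comes to -115.0 kcal/mol. With the triple-zeta single point comes a reaction energy in electronic energy between the separate, relaxed molecules of the two sides at B3LYP-D3(BJ)/def2-TZVP//B3LYP-D3(BJ)/def2-SVP in the gas phase that comes to -105.6 kcal/mol. Among the other functionals there is a reaction energy in electronic energy between the separate, relaxed molecules of the two sides at PBE0-D3(BJ)/def2-TZVP//B3LYP-D3(BJ)/def2-SVP in the gas phase that comes to -117.7 kcal/mol.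

There remain the shifts of the barrier against the geometry's own level, in the same order of levels. In electronic energy in the gas phase, the change from B3LYP-D3(BJ)/def2-SVP to B3LYP-D3(BJ)/6-31G(d)//B3LYP-D3(BJ)/def2-SVP lowers the barrier, counted from the separated molecules, by 1.2 kcal/mol. In electronic energy in the gas phase, the change from B3LYP-D3(BJ)/def2-SVP to B3LYP-D3(BJ)/def2-TZVP//B3LYP-D3(BJ)/def2-SVP raises the barrier, counted from the separated molecules, by 2.4 kcal/mol. In electronic energy in the gas phase, the change from B3LYP-D3(BJ)/def2-SVP to PBE0-D3(BJ)/def2-TZVP//B3LYP-D3(BJ)/def2-SVP raises the barrier, counted from the separated molecules, by 1.2 kcal/mol. In electronic energy in the gas phase, the change from B3LYP-D3(BJ)/def2-SVP to ωB97X-D/6-311+G(d,p)//B3LYP-D3(BJ)/def2-SVP raises the barrier, counted from the separated molecules, by 3.9 kcal/mol. In electronic energy in the gas phase, the change from B3LYP-D3(BJ)/def2-SVP to ωB97X-D/def2-SVP//B3LYP-D3(BJ)/def2-SVP raises the barrier, counted from the separated molecules, by 2.9 kcal/mol.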